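Look at the reactant, `N[O:8][c:3]1[cH:4][c:1]1=O`, and read off what sits where. You have a ring of three carbons: C1, C3 and C4. C1 carries the carbonyl oxygen. C3 carries O8, and O8 in turn carries the amino group. C4 carries only a hydrogen. Now look at the product, `N[O:8][C:1](=O)[C:3]#[CH:4]`. The three-membered ring is gone, and you find an open chain in which C1 is still a carbonyl carbon, but O8 now sits on it.

Which bonds have to change to get there? Go through them one at a time. C1-O8 forms, and that puts the aminooxy group on the carbonyl carbon. O8-C3 breaks, which frees C3 of its oxygen. C1-C4 breaks, and this opens the carbon ring. The bond between C3 and C4 stays and is drawn as a triple bond in the product, with the hydrogen still on C4 at the chain's end. And what shape does the saddle point have? There the reacting atoms C1, O8, C3 and C4 form a ring of four atoms.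

The saddle point and the minima on both sides of it were optimised at B3LYP-D3(BJ)/def2-SVP; every other level enters as a single point on those geometries. That leaves you with three questions. How high is the climb at the geometry's own level? What do the other levels make of it? And what does the dispersion term do?

A word on conventions: what follows is electronic energy at B3LYP-D3(BJ)/def2-SVP in the gas phase wherever nothing else is named, with each barrier counted from the minimum at the reactant end of the path.

Take the barriers. For this migration the calculation gives a barrier of 50.7 kcal/mol in electronic energy above the minimum at the reactant end of the path at B3LYP-D3(BJ)/def2-SVP in the gas phase. Without the dispersion term the calculation gives a barrier of 51.1 kcal/mol in electronic energy above the minimum at the reactant end of the path at B3LYP/def2-SVP//B3LYP-D3(BJ)/def2-SVP in the gas phase. The third level in the set yields a barrier of 52.1 kcal/mol in electronic energy above the minimum at the reactant end of the path at ωB97M-V/def2-TZVP//B3LYP-D3(BJ)/def2-SVP in the gas phase.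

What about the energy of the step as a whole? For the geometry's own level the calculation gives a reaction energy in electronic energy between the minima at the two ends of the path at B3LYP-D3(BJ)/def2-SVP in the gas phase that comes to -13.7 kcal/mol. Next the calculation finds a reaction energy in electronic energy between the minima at the two ends of the path at B3LYP/def2-SVP//B3LYP-D3(BJ)/def2-SVP in the gas phase that comes to -13.4 kcal/mol. The remaining level yields a reaction energy in electronic energy between the minima at the two ends of the path at ωB97M-V/def2-TZVP//B3LYP-D3(BJ)/def2-SVP in the gas phase that comes to -15.4 kcal/mol.

Now the shifts, in the same order. According to the calculation, at B3LYP-D3(BJ)/def2-SVP, in electronic energy, the D3(BJ) dispersion term moves the barrier, counted from the minimum at the reactant end of the path, by 0.4 kcal/mol, which counts as about the same. And for the remaining level the calculation finds that, set against B3LYP-D3(BJ)/def2-SVP, ωB97M-V/def2-TZVP//B3LYP-D3(BJ)/def2-SVP raises the barrier, counted from the minimum at the reactant end of the path, by 1.4 kcal/mol, both in electronic energy in the gas phase.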